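`Fc1c(F)c(F)c([C@H:3]2[CH:7]=[CH:8][CH2:4]2)c(F)c1F`

Note to self, bonds to track: C3-C4 has to break, and C3-C7, C7-C8 and C8-C4 have to be remade, all in `Fc1c(F)c(F)c([C@H:3]2[CH:7]=[CH:8][CH2:4]2)c(F)c1F>>Fc1c(F)c(F)c(/[CH:3]=[CH:7]\[CH:8]=[CH2:4])c(F)c1F`. The step drawn here, read from left to right, is an electrocyclic ring opening of a cyclobutene.

Start with the reactant. It is one neutral molecule, a four-membered carbon ring holding one double bond, and its single substituent is a benzene ring carrying five fluorine atoms. Now the labels, going round the ring. C3 bears that fluorinated aryl group and one hydrogen, and it is the one stereocentre drawn in the reactant. C7 and C8 are the two alkene carbons, with one hydrogen each, and C7 is the neighbour of C3 while C8 is the neighbour of C4. C4 is the methylene carbon, with two hydrogens. C3 and C4 are the two saturated ring carbons, and they are bonded directly to each other.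

Keep the bookkeeping straight: the list has one bond that breaks, C3-C4, and no bond that forms between atoms that were unbonded in the reactant. The other three bonds join the same atoms on both sides and differ in order. The five carbon-fluorine bonds and the benzene ring are drawn the same on both sides, and the aryl group stays on C3.

The product is an open chain of four carbons, a diene. C3-C7 rises to a double bond, C8-C4 rises to a double bond, and C7-C8 drops to a single bond. C3 now bears the aryl group and one hydrogen as an alkene carbon, and C4 is a methylene end. The stereocentre at C3 is gone, and the new C3-C7 double bond is drawn with the aryl group and the vinyl group on the same side.

B3LYP-D3(BJ)/def2-SVP for energies, geometries and harmonic frequencies alike, an ideal gas at 298.15 K and 1 atm; in this class one molecule passes through the saddle point, and barriers count from the reactant at its lowest located minimum. Added here are the changes in zero-point energy and thermal enthalpy and the entropy term, which is minus the temperature times the change in entropy. This reaction's barrier: 35.9 kcal/mol in electronic energy, 33.8 kcal/mol in free energy; the correction is -2.1 kcal/mol. The entropy term alone comes to -0.1 kcal/mol: a single molecule keeps its translation and nearly all its rotation on the way to the saddle point. In the 208 reactions counted for this class the median correction is -1.8 kcal/mol, four in five from -2.5 kcal/mol to -1.3 kcal/mol; here it lies inside that range. What to try on a further reaction of the class: take off 1.8 kcal/mol, allow a margin of 0.7 kcal/mol; at least four cases in five stayed inside that. Here: 34.1 kcal/mol with the median correction, 33.8 kcal/mol by the calculation: 0.3 kcal/mol apart, inside the margin.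

How often such an estimate holds was counted on some computed cases of the class; for further cases it may hold less often.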